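The groups at the reacting atoms stand in the drawing: `c1ccc(C[C:9]#[CH:8])nc1.C[S:6][OH:4]>>C[S@@:6](/[CH:8]=[CH:9]/Cc1ccccn1)=[O:4]`. The step drawn here, read from left to right, is a syn addition of a sulfenic acid to an alkyne over five centres, giving the vinyl sulfoxide.

What sits on the two alkyne carbons? In `[CH:8]#[C:9]Cc1ccccn1`, C8 is the terminal carbon and bears one hydrogen. C9 bears a methylene group, and that methylene joins the ring carbon next to the nitrogen of a pyridine ring.

What sits on the atoms of the other molecule? In `C[S:6][OH:4]`, S6 bears a methyl group and O4, and O4 bears H4.

Which bonds change? C8-S6 forms and C9-H4 forms. O4-H4 breaks, with H4 passing from O4 to C9. C9-C8 is drawn triple in the alkyne and double in the product, `C[S@](=O)/C=C/Cc1ccccn1`.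

How do the new neighbours stand in that product? S6 bears the methyl group, O4 and C8, and it is a stereocentre as drawn, with its bond to oxygen drawn double. Across the double bond, S6 and the methylene group stand trans as drawn.

The barriers told here are electronic energies, all at B3LYP-D3(BJ)/def2-SVP; every barrier is taken from the separated molecules; every structure stays as optimised in the gas phase; a solvent model changes the energy alone. This step's barrier stands at 10.8 kcal/mol in the gas phase and at 12.9 kcal/mol in a conductor-like polarizable continuum model of acetonitrile; that makes a shift of +2.1 kcal/mol. Looking at all 338 counted steps of this class, this change of medium moves the barrier by +3.0 kcal/mol in the median; +2.3 kcal/mol to +3.7 kcal/mol covers eight of ten steps; this step belongs to those counted and lies below that span. When a further step of the class is taken up, to get the barrier in the conductor-like model of acetonitrile, add 3.0 kcal/mol to the one in the gas phase; the margin on that is 0.7 kcal/mol (so far does the span reach from its median); no error of a continuum model is in that margin, only the spread of the shift. This step's barrier by the rule is 10.8 kcal/mol plus 3.0 kcal/mol, which is 13.8 kcal/mol; the barrier computed in the conductor-like model of acetonitrile is 12.9 kcal/mol; the two lie 0.9 kcal/mol apart, outside the margin; with nothing added the gap would be 2.1 kcal/mol.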